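Bonds to settle in `C/[C:2]([CH3:6])=[C:1](\C(F)(F)F)[CH:4]=[O:3]>>C[C:2](=[CH2:6])/[C:1](C(F)(F)F)=[CH:4]\[OH:3]`: H6-O3 forms and H6-C6 breaks. I read the rest off the drawing. C6 starts as a methyl carbon on C2, and H6 is one of its hydrogens. C2 carries a second methyl group and is double-bonded to C1. C1 carries the trifluoromethyl group and C4. C4 is the aldehyde carbon, double-bonded to O3. In the product the former H6 is bonded to O3. C6-C2 rises to a double bond. C2-C1 drops to a single bond. C1-C4 rises to a double bond. C4-O3 drops to a single bond. I walk the chain once to check it: C6, C2, C1, C4, O3. The hydrogen has gone from one end to the other, and the double bonds have shifted along the atoms between. The step drawn here, read from left to right, is a [1,5] sigmatropic shift of hydrogen from a methyl group, cis to the carbonyl group, to the oxygen of an enone or enal, giving a dienol.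

Now the open questions. How high is the saddle point between these two structures? From which starting point do I count it? How far does the number move when I keep the geometries and change the level? And where does the step end, measured against where it began? I fix one convention and take these in turn. Here the level is ωB97M-V/def2-TZVP//B3LYP-D3(BJ)/def2-SVP in the gas phase, energies are told in electronic energy and a barrier is measured from the reactant at its lowest located minimum, save where something else is named. This step has a barrier that comes to 26.5 kcal/mol above the reactant at its lowest located minimum, in electronic energy at ωB97M-V/def2-TZVP//B3LYP-D3(BJ)/def2-SVP in the gas phase.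

Now the zero. This is one molecule, with no partner to separate from. The minimum at the reactant end of the path is a starting point of its own. From there I find a barrier that comes to 26.5 kcal/mol above the minimum at the reactant end of the path, in electronic energy at ωB97M-V/def2-TZVP//B3LYP-D3(BJ)/def2-SVP in the gas phase.

Next I hold the geometries fixed and change the level. On the geometries optimised at B3LYP-D3(BJ)/def2-SVP, the saddle point's and those of the minima on both sides, the barrier in electronic energy above the reactant at its lowest located minimum in the gas phase comes to 23.7 kcal/mol at B3LYP-D3(BJ)/def2-SVP, 27.4 kcal/mol at B3LYP-D3(BJ)/6-31G(d), 26.4 kcal/mol at ωB97X-D/def2-TZVP and 26.5 kcal/mol at ωB97M-V/def2-TZVP. I now set two of these against the level of the geometries. One comparison stays within the same functional. In electronic energy in the gas phase, the change from B3LYP-D3(BJ)/def2-SVP to B3LYP-D3(BJ)/6-31G(d)//B3LYP-D3(BJ)/def2-SVP raises the barrier, counted from the reactant at its lowest located minimum, by 3.7 kcal/mol. The other changes the functional too. In electronic energy in the gas phase, the change from B3LYP-D3(BJ)/def2-SVP to ωB97X-D/def2-TZVP//B3LYP-D3(BJ)/def2-SVP raises the barrier, counted from the reactant at its lowest located minimum, by 2.7 kcal/mol.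

That leaves the place where the step leads. I get a reaction energy of 6.3 kcal/mol between the minima at the two ends of the path, in electronic energy at B3LYP-D3(BJ)/def2-SVP in the gas phase. I also get a reaction energy of 5.0 kcal/mol between the minima at the two ends of the path, in electronic energy at ωB97M-V/def2-TZVP//B3LYP-D3(BJ)/def2-SVP in the gas phase.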